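`C/[CH:3]=[CH:9]/[CH:4]=[CH2:8].CO/[CH:6]=[CH:1]/C=O`

What happens to this reaction when the methyl group on C3 of the diene is replaced by a methoxy group?

Let us begin with that one change. The diene `C/[CH:3]=[CH:9]/[CH:4]=[CH2:8]` carries a methyl group on C3, the diene `CO/[CH:3]=[CH:9]/[CH:4]=[CH2:8]` carries a methoxy group there, and the dienophile in both reactions is `CO/[CH:6]=[CH:1]/C=O`. Written out for the methyl member, the reaction is `C/[CH:3]=[CH:9]/[CH:4]=[CH2:8].CO/[CH:6]=[CH:1]/C=O>>CO[C@H:6]1[C@@H:3](C)[CH:9]=[CH:4][CH2:8][C@@H:1]1C=O`.

Read the labels along that drawing. C8 bonds to C1 and C3 bonds to C6, so two bonds form and a ring of six atoms closes. C8-C4, C9-C3 and C1-C6 each drop to a single bond, and C4-C9 rises to a double bond. The varied group stands directly on C3, an atom that gains a bond.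

That leaves some questions open. How high is the barrier in each member? How long is each new bond at the transition state? What charge sits on the reacting carbons? And where does the step end?

For the energies, unless something else is named, an energy here is an electronic energy at ωB97M-V/def2-TZVP on geometries from B3LYP-D3(BJ)/def2-SVP in the gas phase and a barrier is counted from the separated molecules. In the calculation, from the methyl member to the methoxy member the barrier in electronic energy above the separated molecules at ωB97M-V/def2-TZVP//B3LYP-D3(BJ)/def2-SVP in the gas phase goes down by 1.2 kcal/mol, from 25.1 kcal/mol to 23.9 kcal/mol.

Now turn to the transition states themselves. The transition state is central in both members.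

Begin with the bond at the varied carbon, C3-C6. C3-C6 at the transition state of the methyl member, 2.05 Å, is shorter than that bond at the transition state of the methoxy member, 2.13 Å. Now take the bond at the other end of the diene, C8-C1, where the methylene end meets the carbon bearing the formyl group. C8-C1 at the transition state of the methoxy member, 2.23 Å, is shorter than that bond at the transition state of the methyl member, 2.34 Å. How do the two new bonds stand within each member? C8-C1 at the transition state of the methyl member, 2.34 Å, is longer than C3-C6, 2.05 Å, and C8-C1 at the transition state of the methoxy member, 2.23 Å, is longer than C3-C6, 2.13 Å.

Next come the charges, and a word on what they mean: bond orders are Wiberg bond orders in the IAO basis and charges are IAO charges, at B3LYP-D3(BJ)/def2-SVP. On C3, the carbon that carries the change, the charge on C3 at the transition state of the methoxy member, 0.06 e, is more positive than that at the transition state of the methyl member, -0.10 e. Over on C1, the charge on C1 at the transition state of the methyl member, -0.25 e, is more negative than that at the transition state of the methoxy member, -0.22 e. At the remaining two ends of the new bonds, the two members are about the same in the charge on C8 and the charge on C6, all at the transition state.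

Now the end of the step. The reaction energy in electronic energy between the separate, relaxed molecules of the two sides at ωB97M-V/def2-TZVP//B3LYP-D3(BJ)/def2-SVP in the gas phase for the methyl member, -36.1 kcal/mol, is lower than that for the methoxy member, -31.8 kcal/mol.

One further pair of barriers is worth setting beside the pair we began with: the barrier in electronic energy above the separated molecules at B3LYP-D3(BJ)/def2-SVP in the gas phase for the methyl member, 18.8 kcal/mol, and that for the methoxy member, 17.8 kcal/mol, are about the same.

Which distance at the transition state goes with the barrier in this pair?

In this pair the lower barrier in electronic energy above the separated molecules at ωB97M-V/def2-TZVP//B3LYP-D3(BJ)/def2-SVP in the gas phase goes with the shorter C8-C1 distance at the transition state.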